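`Br[C:3]#[N+:5][O-:8].C[C:6](C)=[CH:4]c1ccccc1Cl`

How high is the barrier when this nitrile oxide adds to this alkene, and where on the path does its top lie?

Let us begin with the ring of atoms in which the bonds change, which has five members: C3, N5, O8, C6 and C4. This is the step as drawn, with those labels on the atoms: `Br[C:3]#[N+:5][O-:8].C[C:6](C)=[CH:4]c1ccccc1Cl>>C[C:6]1(C)[O:8][N:5]=[C:3](Br)[C@H:4]1c1ccccc1Cl`.

Take the first molecule on its own, `Br[C:3]#[N+:5][O-:8]`. A bromine atom sits on C3, C3 is joined to N5 by a triple bond, and N5 is joined to O8 by a single bond. N5 carries a formal positive charge and O8 a formal negative one.

The second molecule, `C[C:6](C)=[CH:4]c1ccccc1Cl`, has a double bond between C4 and C6. C6 carries two methyl groups. C4 carries one hydrogen and a phenyl ring with a chlorine atom next to the point of attachment.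

Now the right-hand side, `C[C:6]1(C)[O:8][N:5]=[C:3](Br)[C@H:4]1c1ccccc1Cl`. Here the five atoms are closed into a ring, and O8 is bonded to both N5 and C6. Two bonds form: C3-C4 and O8-C6. C4-C6 drops to a single bond. Between C3 and N5 the drawing goes from a triple bond to a double bond, and the bromine stays on C3. The formal charges on N5 and O8 are gone from the drawing.

The step drawn here, read from left to right, is a 1,3-dipolar cycloaddition of a nitrile oxide to an alkene.

Energies come next: unless something else is named, an energy here is an electronic energy at B3LYP-D3(BJ)/def2-SVP in the gas phase and a barrier is counted from the complex of the two partners. For the bonds, the bond orders are of Wiberg's kind, in the IAO basis and the charges are IAO charges. The path has a single stage.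

Look at the pairs that carry the new bonds, C3 with C4 and O8 with C6. At 2% of the stretch of the path in which the bonds change, the electronic energy at B3LYP-D3(BJ)/def2-SVP in the gas phase is 9.1 kcal/mol above the complex of the two partners, with C3-C4 at 2.54 Å (bond order 0.06), O8-C6 at 2.64 Å (0.05).

Where does the transition state lie? The transition state lies at 25% of the stretch of the path in which the bonds change.

How high is it? The climb comes out as a barrier of 12.8 kcal/mol at B3LYP-D3(BJ)/def2-SVP in the gas phase, in electronic energy, above the complex of the two partners, and beside it stands a barrier of 15.8 kcal/mol at ωB97M-V/def2-TZVP//B3LYP-D3(BJ)/def2-SVP in the gas phase, in electronic energy, above the complex of the two partners.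

How far have the bond changes come at that point? Judged by how far the bond changes have come at the transition state, 22% on average (under 40% early, over 60% late), the transition state is early; the per cent of the stretch says where it lies on the way, which is another measure.

Now look again at C3-C4 and O8-C6. At 97% of the stretch of the path in which the bonds change, the electronic energy at B3LYP-D3(BJ)/def2-SVP in the gas phase is 33.3 kcal/mol below the complex of the two partners, with C3-C4 at 1.56 Å (bond order 0.95), O8-C6 at 1.64 Å (0.80). At 97% of that stretch the path is not yet at its end: the energy there lies 11.4 kcal/mol above the minimum at the product end of the path. The step as a whole has a reaction energy of -44.7 kcal/mol at B3LYP-D3(BJ)/def2-SVP in the gas phase, in electronic energy, between the minima at the two ends of the path. On the same geometries the more reliable ωB97M-V/def2-TZVP gives this step a reaction energy of -54.6 kcal/mol.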